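The step is drawn as `N(C(CSc1nccnc1-c1c(cccc1)Cl)=O)(c1[c:4]cc(cc1Br)Cl)C[CH:9]=[CH2:3]>>c1(nccnc1SCC(=O)N1c2[c:4](cc(Cl)cc2Br)[CH2:3][CH:9]C1)-c1c(cccc1)Cl`. In the reactant, C4 is an aryl carbon that carries the radical centre and bears no hydrogen. It stands ortho to the ring carbon that holds the nitrogen; the other position ortho to that carbon bears bromine, and a chlorine sits on the ring two atoms along from C4. The nitrogen carries an allyl group: a methylene joined to C9, which is double-bonded to the terminal carbon C3. The same nitrogen belongs to an amide, whose acyl side holds a sulfur-linked pyrazine ring with a chlorophenyl group on it. As drawn, the step is a six-membered ring closure by an aryl radical onto an allyl group. Between the drawn structures, the new bond C3-C4 forms and C3-C9 becomes single, and the radical centre of the product stands on C9. How far apart are C3 and C4 at the saddle, and how long is C3-C9 there? The allyl double bond appears with a C3-C9 length of 1.32 Å at the reactant end of the path. The forming bond shows C3-C4 measuring 2.35 Å at the transition state, alongside C3-C9 measuring 1.34 Å in the transition structure. The closed ring has C3-C4 at 1.51 Å at the path's end, alongside C3-C9 measuring 1.49 Å at the path's end. How high is the barrier to this closure, and what is the energy of the step overall? For the energies, gas-phase electronic energy is meant, counted from the path's first minimum. The source of the structures and energies is the neural network potential OrbMol v2. The closure has a 4.5 kcal/mol barrier. Overall, the step comes with a reaction energy of -39.1 kcal/mol, from the first minimum to the last. The path was followed from a single initial conformer. The potential was fitted to ωB97M-V/def2-TZVPD.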